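Student: How does this tethered diene close onto its own alkene, and where along the way does the energy peak?

Start with the structure as drawn, `OC/[CH:3]=[CH:9]/COC/[CH:2]=[CH:6]/[CH:5]=[CH2:7]`. At one end sits a butadiene unit, running C2, C6, C5, C7, with C7 a free terminal methylene. At the other end is the double bond C3-C9, and C3 carries a hydroxymethyl group. C9 and C2 are joined through a methylene, an ether oxygen and another methylene. In the product, `OC[C@H:3]1[CH2:7][CH:5]=[CH:6][C@@H:2]2COC[C@@H:9]21`, two new bonds are drawn: C7-C3 forms and C2-C9 forms. The double bonds C7-C5, C6-C2 and C3-C9 each drop to a single bond, while C5-C6 rises to a double bond. The product holds a six-membered carbocycle fused to a five-membered ring that contains the oxygen, and the shape of the transition state is cis.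

What would one expect from the structures alone? The forecaster reasoned that neither the diene nor the alkene carries a group that would polarise the pair. It thought the tether should help by keeping the reacting ends near each other, but that the small ring being made would be pinched at the saddle point. The barrier was therefore expected to be that of an unactivated cycloaddition assisted by its tether. On the sequence, the forecaster argued that C2-C9 closes inside the tethered ring, so it should change before the distal C7-C3. The forecaster pictured a single event with no intermediate, so the path should run in one stage. The forecaster assumed a cycloaddition that releases some energy or none, so the transition state should be central.

Now walk along the path. Two conventions come before any number. For the energies, the level is B3LYP-D3(BJ)/def2-SVP in the gas phase and the energies are given in electronic energy, unless something else is named; a barrier is counted from the minimum at the reactant end of the path. For the bonding, bond orders are Wiberg bond orders in the IAO basis and charges are IAO charges.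

Look at the two carbon-carbon gaps at the top of the profile: at 45% of the stretch of the path in which the bonds change the electronic energy at B3LYP-D3(BJ)/def2-SVP in the gas phase is 18.6 kcal/mol above the minimum at the reactant end of the path, with C7-C3 at 2.24 Å (bond order 0.36), C2-C9 at 2.28 Å (0.32). As for the location of the saddle point, the blind forecast that the transition state would be central does not hold: judged by how far the bond changes have come, the transition state is early.

How high is that top? The path itself shows a barrier of 18.6 kcal/mol in electronic energy above the minimum at the reactant end of the path at B3LYP-D3(BJ)/def2-SVP in the gas phase. Single-point energies on the same geometries yield a barrier of 23.2 kcal/mol in electronic energy above the minimum at the reactant end of the path at ωB97M-V/def2-TZVP//B3LYP-D3(BJ)/def2-SVP in the gas phase. On the height, the blind forecast of 26.0 kcal/mol for the barrier in electronic energy above the minimum at the reactant end of the path at B3LYP-D3(BJ)/def2-SVP in the gas phase came out 7.4 kcal/mol too high.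

Do the two new bonds close one after the other? The blind forecast that C2-C9 would change before C7-C3 along the path stays open: the calculation does not settle it.

And how many stages are there? The forecast that the path would run in one stage holds: the path has a single stage.

Finally, go to the product end and look at the same two distances again, now inside the bicycle: at 96% of the stretch of the path in which the bonds change the electronic energy at B3LYP-D3(BJ)/def2-SVP in the gas phase is 20.1 kcal/mol below the minimum at the reactant end of the path, with C7-C3 at 1.67 Å (bond order 0.94), C2-C9 at 1.74 Å (0.90).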